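Which bonds change when dimethyl ether meets this diaminoethene, and how large is the barrier of that step?

The ring of atoms in which the bonds change holds four atoms at the saddle point of this reaction: `C[O:6][CH3:4].N/[CH:3]=[CH:2]\N>>C[O:6][C@H:3](N)[C@H:2](N)[CH3:4]`. Its members are C4, O6, C3 and C2, in that order round the ring. A class here gathers steps in which the same bonds change; in this step a carbon-carbon bond forms, a carbon-oxygen bond forms, a carbon-oxygen bond breaks and a carbon-carbon double bond becomes a single bond; its fellow members are steps that start from two molecules, from a public data set, recomputed here. For the class it counts which bonds change and which of them share an atom, nothing else in the molecules; no member has more than 10 non-hydrogen atoms.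

Take the two molecules in turn. One reactant, `C[O:6][CH3:4]`, is dimethyl ether: O6 carries two methyl groups, and the reacting one is the methyl carbon C4 with its three hydrogens. The other reactant, `N/[CH:3]=[CH:2]\N`, is a diaminoethene: C2 and C3 are joined by a double bond, each of them carries one hydrogen and one amino group, and the two amino groups are drawn on the same side of that double bond.

In the same step, C4-O6 breaks, C4-C2 forms, O6-C3 forms, and C2-C3 drops to a single bond. The two reactants end as one open-chain molecule, `C[O:6][C@H:3](N)[C@H:2](N)[CH3:4]`. In it, C2 bears the methyl group of C4 beside its amino group and its hydrogen, C3 bears the methoxy group of O6 beside its amino group and its hydrogen, and both carbons are drawn as stereocentres.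

B3LYP-D3(BJ)/def2-SVP for energies, geometries and harmonic frequencies alike, ideal gases at 298.15 K and 1 atm each; in this class two molecules meet at the saddle point, and barriers count from the separated molecules. To the electronic barrier are added the changes in zero-point energy and thermal enthalpy and the entropy term, which is minus the temperature times the change in entropy. This step's barrier is 72.4 kcal/mol in electronic energy and 83.0 kcal/mol in free energy: a correction of +10.6 kcal/mol. Two molecules become one unit at the saddle point, so free motion turns into vibration: the entropy term alone comes to +12.1 kcal/mol. +12.6 kcal/mol is the median correction over 170 of the class's steps, and +9.8 kcal/mol to +14.2 kcal/mol holds four in five of them; the step told here lies inside that range. With 12.6 kcal/mol added, the electronic barrier met the barrier in free energy within 2.8 kcal/mol in at least four of five counted steps; the same serves for a further step of the class. Here: 72.4 kcal/mol plus 12.6 kcal/mol makes 85.0 kcal/mol, against 83.0 kcal/mol computed: 2.0 kcal/mol apart, inside the margin.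

How often such an estimate holds was counted on some computed cases of the class; for further cases it may hold less often.

B3LYP-D3(BJ)/def2-SVP puts this step's electronic barrier too low: on the same geometries ωB97M-V/def2-TZVP gives 79.9 kcal/mol.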